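Two bonds have to be made and none broken in `[CH:7]#[N+:3][CH2-:9].CC(=O)N(C)[C:4](C)=[CH2:6]>>CC(=O)N(C)[C@:4]1(C)[CH:7]=[N:3][CH2:9][CH2:6]1`: C7-C4 and C9-C6. The step drawn here, read from left to right, is a 1,3-dipolar cycloaddition of a nitrile ylide to an alkene.

The nitrile ylide is an open chain of three heavy atoms, with N3 in the middle and C7 and C9 at its ends. C7 carries one hydrogen atom and is joined to N3 by a triple bond. N3 bears the formal positive charge and is joined to C9 by a single bond. C9 is a methylene end with two hydrogen atoms, and it bears the formal negative charge, which leaves the molecule neutral overall. The alkene partner has its double bond between C4 and C6. C6 is a methylene end with two hydrogen atoms and no other group. C4 carries a methyl group and the nitrogen atom of an amide, and that nitrogen in turn carries a methyl group of its own and an acetyl group. The amide group stands on C4 alone, and none of its atoms is a reacting atom.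

The pairing of the ends is fixed by the labels. C7-C4 forms between the hydrogen-bearing end of the ylide and the substituted carbon of the alkene. C9-C6 forms between the two methylene ends. C4-C6 drops to a single bond. The product holds a new five-membered ring of C4, C7, N3, C9 and C6. In that ring a double bond joins C7 to N3, N3 bears no formal charge, and C4 is a stereocentre bearing the methyl group and the amide nitrogen.

B3LYP-D3(BJ)/def2-SVP, gas phase, for energies, geometries and harmonic frequencies alike; in this class two molecules meet at the saddle point, and both barriers count from the separated molecules. The energy that vibrations keep at absolute zero, the zero-point energy, differs between starting point and saddle point: that difference is added. The barrier goes from 7.8 kcal/mol in electronic energy to 9.6 kcal/mol with zero-point energy: by +1.8 kcal/mol. 104 reactions of the class are counted: their median correction is +1.4 kcal/mol, and four of five run from +1.0 kcal/mol to +1.6 kcal/mol. Adding 1.4 kcal/mol to the electronic barrier of each of these reactions gave the one with zero-point energy to within 0.4 kcal/mol in at least four cases in five: the margin to keep. For this reaction the sum is 9.2 kcal/mol, the computed barrier 9.6 kcal/mol: a gap of 0.4 kcal/mol, inside the margin.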